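Put yourself where the forecaster stood. It could see the structures, the bonds that change, the level and the medium. It could see no number of the calculation, so everything it said had to come from the drawings. Here is the reaction, with labels on the reacting atoms: `Oc1c2c(C[C@@H](OC2)CCCCC[C@@H](C)O)cc(O)c1[C@@](OCC(F)(F)F)([O-:6])[NH+:2]1CCCC1.[c:8]1([nH:9]cccc1)=[O:1]>>C(O[C@](c1c(cc2C[C@H](CCCCC[C@@H](C)O)OCc2c1O)O)([OH:6])[N:2]1CCCC1)C(F)(F)F.[n:9]1cccc[c:8]1[OH:1]`.

What can you read off it? The substrate has a positive charge on N2, which bears H2, and a negative charge on O6. Both atoms sit on one carbon, and that carbon also bears the trifluoroethoxy group and the aromatic ring. In the pyridone, H9 sits on N9 and O1 is double-bonded to C8. On the product side, O6 bears the former H9, N2 is neutral, O1 bears the former H2 and N9 carries no hydrogen. Two bonds form, O6-H9 and H2-O1, and two break, N2-H2 and N9-H9.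

The step is a proton relay via 2-pyridone that turns a zwitterionic tetrahedral adduct into the neutral form.

So how high should the barrier be? The forecaster reasoned that charge separation was costly in the gas phase. Removing it should drive the step strongly downhill. Such a drive should pull the barrier down. The forecaster thought the alkoxide was weakened by the adjacent ammonium centre and the trifluoroethoxy group. It also reasoned that the partners were bound tightly and would need some reorganisation. Those features should temper the drive and keep a barrier in place.

And where should each proton sit at the transition state? The forecaster reasoned that the alkoxide was the strongest base present and the pyridone ring hydrogen reasonably acidic. H9 should then be nearly transferred to O6. The forecaster judged O1 a weak base until the loss of H9 gave it negative charge. H2 should therefore lag, closer to N2 or roughly shared with O1.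

Now you can set all of that beside the calculation.

OrbMol v2 (a neural network potential) yielded the energies and coordinates. For everything that comes next, numbers mean gas-phase electronic energy, counted from the minimum at the start of the path; in that minimum the molecules form a single complex.

How high is the climb? The computation shows a barrier that comes to 6.9 kcal/mol. The blind guess of 3.5 kcal/mol for the barrier turned out 3.4 kcal/mol too low. The barrier counts from a single arrangement and conformer of the partners, and a lower one is not ruled out.

Next, look at the transition state itself. Bond orders are of Wiberg's kind, from GFN2-xTB.

Take the two bonds that the pyridone and the substrate bring along. On the reactant side you have N9-H9 at 1.04 Å at the reactant end of the path and N2-H2 measuring 1.04 Å at the reactant end of the path. At the transition state the same pair carries a bond order of 0.57 for N2-H2 at the transition state and a bond order of 0.23 for N9-H9. N9-H9 at the saddle, 1.49 Å, is longer than N2-H2, 1.17 Å.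

What about O6-H9? The saddle point has a bond order of 0.63 for O6-H9 at the saddle. For the length, the product side shows O6-H9 measuring 1.00 Å at the product end, and the saddle point shows an O6-H9 separation of 1.07 Å at the saddle point. The forecast of 1.09 Å for O6-H9 lay 0.02 Å too long.

Now go over to O1, the oxygen of the pyridone. The saddle point has a bond order of 1.31 for O1-C8 and a bond order of 0.31 for H2-O1. The product side shows H2-O1 measuring 1.00 Å at the product end of the path, and the saddle point shows H2-O1 at 1.34 Å at the transition state. For this length, the forecast of 1.30 Å for H2-O1 came out 0.04 Å too short. The potential stands in for ωB97M-V/def2-TZVPD. To agree with DFT on similar steps, the energy of the saddle point was lowered by three tenths of a kcal/mol. Zero-point energy is not part of the electronic energies, and a hydrogen moves in this step. Not drawn is a hydrogen bond at all three points, from a hydroxyl hydrogen of the substrate to O6.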